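`C[C:7]#[C:6]C.Fc1c(F)c(F)c([S:8][OH:5])c(F)c1F>>C/[CH:7]=[C:6](\C)[S@:8](c1c(F)c(F)c(F)c(F)c1F)=[O:5]`

`C[C:7]#[C:6]C.c1cncc([S:8][OH:5])c1>>C/[CH:7]=[C:6](\C)[S@@:8](c1cccnc1)=[O:5]`

Each of the two reactions drawn here, read from left to right, is a syn addition of a sulfenic acid to an alkyne over five centres, giving the vinyl sulfoxide.

The pentafluorophenyl member and the 3-pyridyl member differ in one group, the ring attached to S8. In the pentafluorophenyl member, that ring is a benzene ring with a fluorine on every carbon except the one bound to S8. In the 3-pyridyl member, it is a pyridine ring, and one ring carbon lies between the nitrogen and the carbon bound to S8. S8 gains a bond in the reaction, which puts the changed group directly on a reacting atom. The ring atoms themselves neither gain nor lose a bond.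

Both members start from the same alkyne, a four-carbon chain with C6 and C7 joined by the triple bond and a methyl group on each of them. The other partner in each case is a sulfenic acid: S8 carries the ring and O5, and O5 carries H5. On the bench drawing, the bond changes are the same for both members. O5-H5 breaks, C7-H5 forms and C6-S8 forms. C7-C6 drops from a triple bond to a double bond. The sulfur-oxygen bond is drawn single in each acid and double in each product.

Each product is a vinyl sulfoxide. S8 carries O5, the ring and C6. C6 also carries one methyl group, while C7 carries the other methyl group and the former H5. H5 and S8 are drawn on the same side of the double bond.

Each structure is optimised at B3LYP-D3(BJ)/def2-SVP, and the harmonic frequencies are computed on it at the same level; the level and the medium stay the same throughout: B3LYP-D3(BJ)/def2-SVP, in the gas phase; the two barriers have the same kind of zero: the separated molecules; a gap is called only where it is larger than 1.0 kcal/mol; a free energy here means 298.15 K and an ideal gas at 1 atm for every molecule; the free energy, unlike the electronic energy, counts that two separate molecules give up free motion to reach one saddle point.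

In electronic energy, the pentafluorophenyl member has a barrier of 12.9 kcal/mol and the 3-pyridyl member one of 10.7 kcal/mol: the 3-pyridyl member has the lower barrier, by 2.2 kcal/mol.

In free energy one finds a barrier of 23.2 kcal/mol for the pentafluorophenyl member and of 21.7 kcal/mol for the 3-pyridyl member; the 3-pyridyl member's is the lower by 1.5 kcal/mol.

Between electronic energy and free energy the two barriers move by +10.3 kcal/mol (the pentafluorophenyl member) and +11.0 kcal/mol (the 3-pyridyl member); the gap between the two, counted as the 3-pyridyl member's barrier less the pentafluorophenyl member's, changes from -2.2 kcal/mol to -1.5 kcal/mol, by 0.7 kcal/mol.

Over 274 counted pairs, made of 197 reactions of this class, the sizes of the moves have these medians: 10.3 kcal/mol for a barrier, 0.3 kcal/mol for a gap; for eight of ten gaps the move is 0.7 kcal/mol or less; 119 of the pairs have a gap that is called in electronic energy: in free energy the order is kept in 101 of these, turned round in none and too close to call in 18; the count takes in this pair too.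

For a further pair of this class, carry the gap over from electronic energy to free energy unchanged and allow 0.7 kcal/mol, which covers eight cases of ten; a barrier by itself moves by 10.3 kcal/mol in the median, at least twice as far as a gap (0.3 kcal/mol); the 0.7 kcal/mol comes from the spread of the gaps' moves and says nothing of the error of the harmonic treatment.

Here the gap moves by 0.7 kcal/mol, which is within the allowance of 0.7 kcal/mol; and the order stands: the lower barrier is the 3-pyridyl member's in electronic energy and in free energy.

How often such an estimate holds was counted on some computed cases of the class; for further cases it may hold less often.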